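`CC(=O)[N-:8]/[N+:7](C)=[N:2]/C.COC(=O)[CH:6]=[CH2:1]`

Of the bonds N2-C1, N8-C6, N2-N7 and C1-C6, which have to be made and which have to be undone? Read it off the step as drawn: `CC(=O)[N-:8]/[N+:7](C)=[N:2]/C.COC(=O)[CH:6]=[CH2:1]>>COC(=O)[C@H:6]1[N:8](C(C)=O)[N:7](C)[N:2](C)[CH2:1]1`. The step drawn here, read from left to right, is a 1,3-dipolar cycloaddition of an azimine to an alkene. Take the left side. What is `C/[N:2]=[N+:7](\C)[N-:8]C(C)=O`? It is a chain of three nitrogens, N8, N7 and N2. N8 bears the negative formal charge and an acetyl group, N7 in the middle bears the positive formal charge and a methyl group, and N2 bears a methyl group and is doubly bonded to N7. And `[CH2:1]=[CH:6]C(=O)OC`? That is methyl acrylate: C1 is the methylene end of its double bond, and C6 bears one hydrogen and the methoxycarbonyl group. Now the right side, `COC(=O)[C@@H:6]1[CH2:1][N:2](C)[N:7](C)[N:8]1C(C)=O`, a neutral molecule with a five-membered ring of N8, N7, N2, C1 and C6. What is new there? N2-C1 forms, joining the methyl-bearing nitrogen to the methylene carbon, and N8-C6 forms, joining the acetyl-bearing nitrogen to the carbon with the ester group. What is gone? N2-N7 drops to a single bond, C1-C6 drops to a single bond, and you will find neither formal charge on the right. C6 is a stereocentre there, drawn with one configuration. The comparison is of electronic energies in the gas phase; both levels are run on one set of geometries, from B3LYP-D3(BJ)/def2-SVP; a reaction energy is the difference between the separate, relaxed molecules of the two sides. This step's reaction energy is -39.1 kcal/mol at B3LYP/def2-SVP and -48.4 kcal/mol at B3LYP-D3(BJ)/def2-SVP, a shift of -9.3 kcal/mol. Within the class, over 232 counted steps, shifts run from -10.9 kcal/mol to -7.8 kcal/mol in eight cases of ten, with a median of -9.4 kcal/mol; among those counted, this step lies inside that span. For a further step of this class, its reaction energy at B3LYP/def2-SVP less 9.4 kcal/mol stands for the one at B3LYP-D3(BJ)/def2-SVP, give or take 1.6 kcal/mol, that span's farthest reach from its median; that margin is on the change of level alone. Worked on this step, -39.1 kcal/mol less 9.4 kcal/mol makes -48.5 kcal/mol, where B3LYP-D3(BJ)/def2-SVP gives -48.4 kcal/mol, a gap of 0.1 kcal/mol, inside the margin.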